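`Br[C:1]#[N+:3][O-:6].C[C:2](C)=[N:4]C(F)(F)F>>C[C:2]1(C)[O:6][N:3]=[C:1](Br)[N:4]1C(F)(F)F`

`Br[C:1]#[N+:3][O-:6].C[C:2](C)=[N:4]CC#N>>C[C:2]1(C)[O:6][N:3]=[C:1](Br)[N:4]1CC#N`

As drawn, from left to right, either reaction is a 1,3-dipolar cycloaddition of a nitrile oxide to an imine.

Common to the trifluoromethyl member and the cyanomethyl member is the nitrile oxide, in which C1 carries a bromine atom and a triple bond to N3, while N3, formally positive, is bonded to O6, formally negative. Also common is the carbon end of the imine: C2 carries two methyl groups and a double bond to N4. In both members two bonds form, C1-N4 and O6-C2, and no bond is drawn as breaking outright. The N4-C2 double bond drops to a single bond, and C1-N3, triple in the nitrile oxide, is drawn as a double bond in the product. The one group that is changed stands on N4, an atom of the new bond C1-N4. In the trifluoromethyl member N4 carries a trifluoromethyl group, bonded through its carbon, with three fluorine atoms on that carbon. In the cyanomethyl member N4 carries a cyanomethyl group, bonded through its methylene carbon, with the cyano group on that carbon. Each product is a five-membered ring running C2, O6, N3, C1, N4, with no formal charge; bromine stays on C1, the two methyl groups on C2, and the changed group on N4.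

A barrier means, for both members, the height above the separated molecules; the numbers compared are electronic energies at B3LYP-D3(BJ)/def2-SVP; the geometries come from the gas phase for both media; at 1.0 kcal/mol or less a gap counts as too close to call.

In the gas phase the calculation gives 5.0 kcal/mol for the trifluoromethyl member and 3.8 kcal/mol for the cyanomethyl member: the two lie 1.2 kcal/mol apart, and the cyanomethyl member has the lower barrier.

For the trifluoromethyl member the barrier in a conductor-like polarizable continuum model of acetonitrile is 8.5 kcal/mol, for the cyanomethyl member it is 5.2 kcal/mol; the gap is 3.3 kcal/mol, and the lower barrier is the cyanomethyl member's.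

From the gas phase to the conductor-like model of acetonitrile the trifluoromethyl member's barrier moves by +3.5 kcal/mol and the cyanomethyl member's by +1.4 kcal/mol; taken as the cyanomethyl member's barrier less the trifluoromethyl member's, the gap is -1.2 kcal/mol in the gas phase and -3.3 kcal/mol in the conductor-like model of acetonitrile, a move of 2.1 kcal/mol.

Across 67 counted pairs of 59 reactions in this class, the same change of medium moves a barrier by 2.5 kcal/mol in the median and a pair's gap by 0.4 kcal/mol, sizes without sign; eight of ten gaps move by 1.6 kcal/mol or less; counted over the 56 pairs whose gap is called in the gas phase: the same order in the conductor-like model of acetonitrile in 51, the other order in none, too close to call in 5; this pair is one of those counted.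

Turning to a further pair of the class, carry the gap over from the gas phase to the conductor-like model of acetonitrile unchanged and allow 1.6 kcal/mol, which covers eight cases of ten; a single barrier is another matter: its median move, 2.5 kcal/mol, is at least twice the gap's, 0.4 kcal/mol; these numbers leave aside how near the continuum model comes to the truth.

This pair's gap moves by 2.1 kcal/mol, beyond the allowance of 1.6 kcal/mol; and the order stands: the lower barrier is the cyanomethyl member's in the gas phase and in the conductor-like model of acetonitrile.

How often such an estimate holds was counted on some computed cases of the class; for further cases it may hold less often.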